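When I get a drawing like this, I look at what hangs on the atoms that will react. The azide `[N-:9]=[N+:1]=[N:4]c1ccc(C(F)(F)F)cc1` has three nitrogens in a row. N4 is the one on the aromatic ring, and that ring carries a trifluoromethyl group para to N4. N1 is the middle nitrogen and N9 is the bare end, with nothing on it. The alkyne `[CH:8]#[C:2]c1ccco1` has two carbons in its triple bond. C2 carries a furan ring, joined through the ring carbon next to the furan oxygen, and C8 carries a hydrogen.

The step on the page is `FC(F)(F)c1ccc([N:4]=[N+:1]=[N-:9])cc1.c1coc([C:2]#[CH:8])c1>>FC(F)(F)c1ccc(-[n:4]2[n:1][n:9][cH:8][c:2]2-c2ccco2)cc1`. The step drawn here, read from left to right, is a 1,3-dipolar cycloaddition of an azide to an alkyne.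

Reading the drawing across, N4 bonds to C2 and N9 bonds to C8, and those are the two new bonds. The product `FC(F)(F)c1ccc(-[n:4]2[n:1][n:9][cH:8][c:2]2-c2ccco2)cc1` holds a five-membered ring of three nitrogens and two carbons. The aryl group stays on N4 and the furan stays on C2, so those two groups land on neighbouring atoms of the new ring. C8 keeps its hydrogen. C2-C8, a triple bond on the left, is a ring bond on the right, and N1 stays between N4 and N9, now as a ring atom.

What I want from the path is simple enough, and I will take it one question at a time. The setting, unless another is named: electronic energy, B3LYP-D3(BJ)/def2-SVP, the gas phase, with a barrier measured from the complex of the two partners. Bond orders are Wiberg bond orders in the IAO basis.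

Where on this path does the transition state lie? 27% of the stretch of the path in which the bonds change lies before the transition state. How far have the two forming bonds come at that transition state? Early or late is judged here by the bond orders: on average the two forming bonds have come 22% of their way at the transition state (early under 40%, late over 60%), which makes it early; the place on the way, in per cent of the stretch, is a second measure. And how high does that transition state stand? For it the calculation finds a barrier that comes to 21.9 kcal/mol above the complex of the two partners, in electronic energy at B3LYP-D3(BJ)/def2-SVP in the gas phase. Beside it stands a barrier that comes to 25.9 kcal/mol above the complex of the two partners, in electronic energy at ωB97M-V/def2-TZVP//B3LYP-D3(BJ)/def2-SVP in the gas phase.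

The atom pairs to keep an eye on are N9 with C8 and N4 with C2. Once 26% of the stretch of the path in which the bonds change lies behind, the electronic energy at B3LYP-D3(BJ)/def2-SVP in the gas phase has come to 22.0 kcal/mol above the complex of the two partners; N4-C2 measures 2.35 Å (bond order 0.19), N9-C8 measures 2.06 Å (0.35).

Do these two bonds change together or one after the other? Along the path N9-C8 changes before N4-C2. N9-C8 is half changed at 43% of the stretch of the path in which the bonds change, and N4-C2 is half changed at 63% of that stretch. The path runs in one stage.

Next, the same atom pairs again: N4 with C2, N9 with C8. Once 77% of the stretch of the path in which the bonds change lies behind, the electronic energy at B3LYP-D3(BJ)/def2-SVP in the gas phase has come to 17.8 kcal/mol below the complex of the two partners; N4-C2 measures 1.81 Å (bond order 0.81), N9-C8 measures 1.41 Å (1.20).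

The path goes on beyond the point at 77% of that stretch: the energy there is still 41.7 kcal/mol above the minimum at the product end of the path. The calculation gives a reaction energy of -59.5 kcal/mol between the minima at the two ends of the path, in electronic energy at B3LYP-D3(BJ)/def2-SVP in the gas phase.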